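`Cl[c:6]1o[cH:8][cH:9][cH:5]1.COC(OC)[CH:4]=[O:7]`

Chlorine sits on C6 of `Cl[c:6]1[cH:5][cH:9][cH:8]o1`, beside the ring oxygen, and C8 on the other side of that oxygen carries hydrogen. The second partner is an aldehyde: C4 is its carbonyl carbon, O7 its carbonyl oxygen, and C4 bears the group that varies. Drawn for the dimethoxymethyl member, the step is `Cl[c:6]1o[cH:8][cH:9][cH:5]1.COC(OC)[CH:4]=[O:7]>>COC(OC)[C@H:4]1[C@@H:8]2O[C@@:6](Cl)([CH:5]=[CH:9]2)[O:7]1`. C8-C4 forms and C6-O7 forms, the two new bonds of the step. C4-O7 drops to a single bond, C8-C9 drops to a single bond, C5-C6 drops to a single bond and C9-C5 rises to a double bond. In every member the reacting atoms make a ring of six atoms at the transition state.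

What differs between the members? The furan partner is the same in all four, and the change sits on C4 alone. In `COC([CH:4]=[O:7])OC` and `[O:7]=[CH:4]C1OCCO1` the carbon attached to C4 carries two oxygens: those of two methoxy groups in the dimethoxymethyl member, and those of a ring of five atoms in the 1,3-dioxolan-2-yl member. In `O=CC(F)F` that carbon carries two fluorines. In `CC(=O)OCC=O`, the acetoxymethyl member, it is a methylene with one oxygen, the one of the ester group.

What would these structures lead one to expect? The forecaster reasoned that the barrier would depend on the pull of the group on C4 on the carbonyl and on the room that group would take up against the furan. The difluoromethyl group was expected to give the lowest barrier, with the strongest pull and a compact shape. The acetoxymethyl group was expected to come next, with a moderate pull and a flexible chain that could swing away. The dimethoxymethyl and 1,3-dioxolan-2-yl groups were expected to come last, since they would take up more room despite their withdrawing oxygens. The forecaster judged that the 1,3-dioxolan-2-yl group would be the more compact of these two, with its oxygens tied back in a ring; the forecaster expected that the freely rotating methoxy groups would give the dimethoxymethyl member the highest barrier.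

Energies now enter. The level is ωB97M-V/def2-TZVP//B3LYP-D3(BJ)/def2-SVP in the gas phase, the energies are given in electronic energy and a barrier is counted from the separated molecules, unless something else is named. How high is each barrier? The blind forecast that the barriers would rise in the order the difluoromethyl member, the acetoxymethyl member, the 1,3-dioxolan-2-yl member and the dimethoxymethyl member does not hold: in rising order of the barrier in electronic energy above the separated molecules at ωB97M-V/def2-TZVP//B3LYP-D3(BJ)/def2-SVP in the gas phase: the difluoromethyl member, 16.7 kcal/mol, and the 1,3-dioxolan-2-yl member, 17.6 kcal/mol, about the same; the dimethoxymethyl member, 19.6 kcal/mol; the acetoxymethyl member, 21.0 kcal/mol. Between these four the calculation finds a range of 4.3 kcal/mol between the lowest and the highest value of the barrier in electronic energy above the separated molecules at ωB97M-V/def2-TZVP//B3LYP-D3(BJ)/def2-SVP in the gas phase in the series.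

Now the reaction energies. In rising order of the reaction energy in electronic energy between the separate, relaxed molecules of the two sides at ωB97M-V/def2-TZVP//B3LYP-D3(BJ)/def2-SVP in the gas phase: the difluoromethyl member, -6.2 kcal/mol; the 1,3-dioxolan-2-yl member, -4.7 kcal/mol, and the dimethoxymethyl member, -4.7 kcal/mol, about the same; the acetoxymethyl member, -3.4 kcal/mol. Does the reaction energy go along with the barrier here?

Among the four members, in every pair that differs in both, the lower barrier in electronic energy above the separated molecules at ωB97M-V/def2-TZVP//B3LYP-D3(BJ)/def2-SVP in the gas phase goes with the lower reaction energy between the separate, relaxed molecules of the two sides; in one further pair the barrier differs though the reaction energy does not.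

The next question concerns the transition state. By bond order is meant the Wiberg bond order in the IAO basis, at B3LYP-D3(BJ)/def2-SVP. The transition state is central in all four members. The optimised structures have a C6-O7 distance of 2.06 Å at the transition state of the dimethoxymethyl member, beside a C6-O7 distance of 2.07 Å at the transition state of the difluoromethyl member. For the two remaining members the distances are a C6-O7 distance of 2.10 Å at the transition state of the 1,3-dioxolan-2-yl member and a C6-O7 distance of 2.06 Å at the transition state of the acetoxymethyl member.

How evenly do the two new bonds change? The computed values are a synchronicity of 0.71 at the transition state of the dimethoxymethyl member and a synchronicity of 0.70 at the transition state of the difluoromethyl member. Beside them stand a synchronicity of 0.66 at the transition state of the 1,3-dioxolan-2-yl member and a synchronicity of 0.71 at the transition state of the acetoxymethyl member.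

And how far has each new bond come? Start with the dimethoxymethyl member, where C8-C4 has covered 64% of the way to its product bond order at the transition state of the dimethoxymethyl member, while C6-O7 has covered 35% of the way to its product bond order. Then comes the difluoromethyl member: C8-C4 is further along than C6-O7 at the transition state of the difluoromethyl member, and the two forming bonds have made 49% of their change in bond order on average at the transition state of the difluoromethyl member. In the acetoxymethyl member, C8-C4 has covered 64% of the way to its product bond order at the transition state of the acetoxymethyl member, while C6-O7 has covered 35% of the way to its product bond order. The 1,3-dioxolan-2-yl member has its own split: C8-C4 has covered 67% of the way to its product bond order at the transition state of the 1,3-dioxolan-2-yl member, while C6-O7 has covered 33% of the way to its product bond order.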